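The reacting atoms of `CC(=O)/[CH:4]=[CH:8]/[CH:3]=[CH2:6].Fc1cccc([CH:9]=[O:5])c1>>CC(=O)[C@@H:4]1[CH:8]=[CH:3][CH2:6][O:5][C@H:9]1c1cccc(F)c1` carry different groups. C4, at one end of the chain running through C8 and C3 to C6, bears the acetyl group, and C6 at the other end is a methylene end. C9 is the aldehyde carbon and bears the fluorophenyl ring, with fluorine meta to C9, and O5 is the aldehyde oxygen. C4-C9 and C6-O5 form. C9-O5, C4-C8 and C3-C6 each drop to a single bond, and C8-C3 rises to a double bond. A six-membered ring closes, holding O5, with the acetyl group and the fluorophenyl ring on neighbouring carbons.

The step drawn here, read from left to right, is a hetero-Diels-Alder reaction of a diene with a heterodienophile.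

The saddle point and the minima on both sides were optimised at B3LYP-D3(BJ)/def2-SVP, and every other level named here is a single point on those geometries. The transition state is exo and s-cis: the oxygen of the non-reacting carbonyl group on C4 stands on the same side of its bond to C4 as the double bond C4-C8. What does the dispersion term contribute to the barrier? What does a change of basis set do to it, and what does a change of functional and basis set?

What follows is electronic energy at B3LYP-D3(BJ)/def2-SVP in the gas phase, with each barrier counted from the separated molecules, wherever nothing else is named. Taking the dispersion term first, at B3LYP-D3(BJ)/def2-SVP, in electronic energy, the D3(BJ) dispersion term lowers the barrier, counted from the separated molecules, by 11.7 kcal/mol. Next comes the basis set: in electronic energy in the gas phase, the change from B3LYP-D3(BJ)/def2-SVP to B3LYP-D3(BJ)/def2-TZVP//B3LYP-D3(BJ)/def2-SVP raises the barrier, counted from the separated molecules, by 3.9 kcal/mol. Then functional and basis set change at once: in electronic energy in the gas phase, the change from B3LYP-D3(BJ)/def2-SVP to ωB97X-D/def2-TZVP//B3LYP-D3(BJ)/def2-SVP raises the barrier, counted from the separated molecules, by 7.5 kcal/mol. As for the heights themselves, level by level, the barrier in electronic energy above the separated molecules in the gas phase, always with the saddle point and the minima on both sides as optimised at B3LYP-D3(BJ)/def2-SVP, comes to 18.4 kcal/mol at B3LYP-D3(BJ)/def2-SVP, 30.1 kcal/mol at B3LYP/def2-SVP, 22.3 kcal/mol at B3LYP-D3(BJ)/def2-TZVP and 25.9 kcal/mol at ωB97X-D/def2-TZVP.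

What separates the two sides of the step? The calculation places them apart by a reaction energy that comes to -18.2 kcal/mol in electronic energy between the separate, relaxed molecules of the two sides at B3LYP-D3(BJ)/def2-SVP in the gas phase. Next stands a reaction energy that comes to -8.5 kcal/mol in electronic energy between the separate, relaxed molecules of the two sides at B3LYP/def2-SVP//B3LYP-D3(BJ)/def2-SVP in the gas phase. The remaining two entries are a reaction energy that comes to -11.9 kcal/mol in electronic energy between the separate, relaxed molecules of the two sides at B3LYP-D3(BJ)/def2-TZVP//B3LYP-D3(BJ)/def2-SVP in the gas phase and a reaction energy that comes to -19.4 kcal/mol in electronic energy between the separate, relaxed molecules of the two sides at ωB97X-D/def2-TZVP//B3LYP-D3(BJ)/def2-SVP in the gas phase.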